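`N#C[C:4]1=[C:1](Oc2ccccc2)[O:2][C:7](=[O:8])[C:10]1=[O:3]>>N#C[C:4]([C:1](Oc1ccccc1)=[O:2])=[C:10]=[O:3].[C-:7]#[O+:8]`

`CCC[C:1]1=[C:4](C#N)[C:10](=[O:3])[C:7](=[O:8])[O:2]1>>CCC[C:1]([C:4](C#N)=[C:10]=[O:3])=[O:2].[C-:7]#[O+:8]`

The pair shown is made of two reactions of a single class: each time, from left to right as drawn, a loss of carbon monoxide from a furan-2,3-dione to an alpha-oxoketene.

Both the phenoxy member and the propyl member are built on the same core: a ring of five atoms, one of them oxygen, with two neighbouring carbonyl groups and a cyano group. Each has that one ring molecule on the left-hand side. Each has two molecules on the right-hand side: carbon monoxide, made up of C7 and O8, and an open-chain ketene holding all the other atoms.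

Going round the ring on the left, O2 is bonded to C1 and C7, C7 to C10, C10 to C4, and C4 to C1. Two bonds break: O2-C7 and C7-C10. The right-hand side has no bond between atoms that are unbonded on the left-hand side. C7-O8 rises to a triple bond. C4-C1 drops to a single bond. O2-C1 rises to a double bond, which gives a carbonyl group at C1. C10-C4 rises to a double bond, which gives the ketene unit of C4, C10 and O3.

The one group changed is the group on C1: phenoxy in the phenoxy member, propyl in the propyl member. C1 is itself an atom whose bonds change, and the group sits directly on it on both sides. The phenoxy group is joined to C1 through its own oxygen, so the right-hand side of the phenoxy member has an ester at C1. The propyl group is joined to C1 through carbon, so the right-hand side of the propyl member has a ketone there.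

The structures of reactants and products were optimised once, in the gas phase, and both media use them; lower means more negative or less positive, and a lower member is named only where the two differ by more than 1.0 kcal/mol; one definition serves both members: right-hand side less left-hand side, taken between the separate, relaxed molecules of the two sides; what is compared throughout is the electronic reaction energy at B3LYP-D3(BJ)/def2-SVP.

In the gas phase, 13.5 kcal/mol is computed as the reaction energy of the phenoxy member, 23.2 kcal/mol as that of the propyl member; the two differ by 9.7 kcal/mol, with the phenoxy member the lower.

The reaction energies in a conductor-like polarizable continuum model of acetonitrile are 17.5 kcal/mol (the phenoxy member) and 25.8 kcal/mol (the propyl member), so that the phenoxy member lies 8.3 kcal/mol lower.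

The difference, the propyl member's reaction energy less the phenoxy member's, is itself a reaction energy: that of a formal exchange, the propyl member's reaction run forwards and the phenoxy member's run backwards.

As the medium changes, the phenoxy member's reaction energy shifts by +4.0 kcal/mol, the propyl member's by +2.6 kcal/mol; the difference reads +9.7 kcal/mol in the gas phase and +8.3 kcal/mol in the conductor-like model of acetonitrile and so changes by 1.4 kcal/mol.

For 387 counted pairs from 281 reactions of the class, this change of medium shifts a reaction energy by 1.8 kcal/mol and the difference within a pair by 0.4 kcal/mol, median sizes; in eight pairs out of ten the difference changes by at most 1.0 kcal/mol; of 227 pairs with a lower member in the gas phase, that member is still the lower in the conductor-like model of acetonitrile in 215, the other one in 1, and the call is too close in 11; this pair is one of the pairs counted for the class.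

In the case of one more pair from this class, no correction is applied: the difference in the gas phase is taken over in the conductor-like model of acetonitrile, and eight times out of ten that misses by 1.0 kcal/mol or less; the lower member stays the lower in 215 of 227 pairs that can be ranked; for a single reaction energy the median shift is 1.8 kcal/mol: at least twice a difference's 0.4 kcal/mol; agreement between the two settings is counted; the accuracy of the continuum model is a separate matter.

This pair: a change of 1.4 kcal/mol in the difference, outside the 1.0 kcal/mol that covers eight pairs in ten; in the gas phase as in the conductor-like model of acetonitrile, the lower reaction energy belongs to the phenoxy member.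

How often such an estimate holds was counted on some computed cases of the class; for further cases it may hold less often.

With the geometries unchanged, a better level, ωB97M-V/def2-TZVP, gives gas-phase reaction energies of +6.3 kcal/mol for the phenoxy member and +15.4 kcal/mol for the propyl member.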